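`CC(C)(C)[CH:6]=[C:8]=O.CC(F)=[C:4]=[O:3]`

The bonds to make are C6-C4 and C8-O3, and the double bonds to give up are C6-C8 and C4-O3, in `CC(C)(C)[CH:6]=[C:8]=O.CC(F)=[C:4]=[O:3]>>C/C(F)=[C:4]1/[C@H:6](C(C)(C)C)[C:8](=O)[O:3]1`. The step drawn here, read from left to right, is a [2+2] cycloaddition of two ketenes to a 4-alkylidene beta-lactone (the diketene type).

Both partners are ketenes, each with a central carbon that carries one double bond to oxygen and one double bond to a second carbon. The molecule on the left of the drawing is tert-butylketene. Its end carbon, C6, bears a hydrogen and the tert-butyl group, and its central carbon, C8, bears the carbonyl oxygen. The other molecule is methylfluoroketene. Its central carbon is C4 and its oxygen is O3, and the end carbon on C4 bears a methyl group and a fluorine. That end carbon is not one of the reacting atoms.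

The two ketenes use different double bonds: the carbon-carbon double bond C6-C8 of the tert-butyl partner and the carbon-oxygen double bond C4-O3 of the other. C6 joins C4, and O3 joins C8. C6-C8 drops to a single bond, and C4-O3 drops to a single bond.

What is new in the product is a four-membered ring of C4, C6, C8 and O3. C4 now bears C6 and O3 in the ring and keeps its double bond to the carbon with the methyl group and the fluorine, outside the ring. C8 keeps its carbonyl oxygen and now bears O3. C6 keeps its hydrogen and tert-butyl group, and it is drawn with one defined configuration.

Barriers from the separated molecules, in electronic energy, in the gas phase, on geometries optimised at B3LYP-D3(BJ)/def2-SVP. Between B3LYP/def2-SVP and B3LYP-D3(BJ)/def2-SVP this step's barrier moves by -6.8 kcal/mol: from 12.6 kcal/mol to 5.8 kcal/mol. Eight of ten of the 266 steps of its class computed alike show a move between -7.6 kcal/mol and -4.8 kcal/mol, with a median of -6.1 kcal/mol: this step lies inside that span. Add the class's median to a barrier at B3LYP/def2-SVP: in eight of ten or more of these steps the sum lay within 1.5 kcal/mol of the barrier at B3LYP-D3(BJ)/def2-SVP; on a next step of the class allow for as much. For this step the sum is 6.5 kcal/mol and the barrier at B3LYP-D3(BJ)/def2-SVP 5.8 kcal/mol: 0.7 kcal/mol apart, within the allowance.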